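I start with the drawings. `CS(=O)(=O)[N:5]=[N+:8]=[N-:6]` is the azide: a methanesulfonyl group sits on N5, N8 is the middle nitrogen, and N6 is the bare end. `C/[CH:4]=[CH:3]/CO` is the alkene: C4 carries a methyl group, C3 carries a hydroxymethyl group, and a double bond joins them.

The azide has two ends and the alkene has two ends, so there are two ways to pair them. I write both down.

Path 1 is `CS(=O)(=O)[N:5]=[N+:8]=[N-:6].C/[CH:4]=[CH:3]/CO>>CS(=O)(=O)[N:5]1[N:8]=[N:6][C@@H:3](CO)[C@@H:4]1C`. Here N5-C4 forms and N6-C3 forms. The product is `C[C@H:4]1[C@H:3](CO)[N:6]=[N:8][N:5]1S(C)(=O)=O`, with the sulfonyl-bearing N5 bonded to the methyl-bearing C4.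

Path 2 is `CS(=O)(=O)[N:5]=[N+:8]=[N-:6].C/[CH:4]=[CH:3]/CO>>CS(=O)(=O)[N:5]1[N:8]=[N:6][C@H:4](C)[C@H:3]1CO`. Here N5-C3 forms and N6-C4 forms. The product is `C[C@H:4]1[N:6]=[N:8][N:5](S(C)(=O)=O)[C@@H:3]1CO`, with N5 bonded to the hydroxymethyl-bearing C3.

Either way, the drawn product has a five-membered ring. C3-C4 drops to a single bond, and N5-N8 drops to a single bond. The methanesulfonyl, methyl and hydroxymethyl groups come through unchanged in both drawings. The bond types are the same, and only the partners differ.

That gives me my questions. Which pairing has the smaller barrier? By how much? What differs between the two transition states?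

I go to the transition states now. In each one the reacting atoms form a ring of five atoms. One convention comes with them: the bond orders are of Wiberg's kind, in the IAO basis and the charges are IAO charges, at B3LYP-D3(BJ)/def2-SVP. How far has each path come when it reaches its saddle point? The transition state is early in both paths.

Now I want the heights of the two barriers. The setting, unless another is named: electronic energy, ωB97M-V/def2-TZVP//B3LYP-D3(BJ)/def2-SVP, the gas phase, with a barrier measured from the separated molecules. I set the two paths side by side, in the order I drew them. Going from path 1 to path 2 lowers the barrier in electronic energy above the separated molecules at ωB97M-V/def2-TZVP//B3LYP-D3(BJ)/def2-SVP in the gas phase by 1.9 kcal/mol, from 18.3 kcal/mol to 16.4 kcal/mol. On the pairing question, path 2 is favoured over path 1, of the paths computed.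

Next I compare the two saddle points, beginning with bond progress and the azide nitrogens. The two paths are about the same in the mean share of their change in bond order that the two forming bonds have made, the charge on N5, the charge on N6 and the synchronicity, all at the transition state.

I turn to the alkene carbons, which swap partners between the paths. In path 1, C4 is the carbon meeting N5 and C3 is the one meeting N6. The charges there are -0.06 e on C4 at the transition state of path 1 and -0.15 e on C3. In path 2, C3 meets N5 and C4 meets N6. The same two carbons carry -0.09 e on C3 at the transition state of path 2 and -0.12 e on C4.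

Now the other end of each path, the two drawn rings. The reaction energy in electronic energy between the separate, relaxed molecules of the two sides at ωB97M-V/def2-TZVP//B3LYP-D3(BJ)/def2-SVP in the gas phase on path 1, -34.6 kcal/mol, is higher than that on path 2, -36.0 kcal/mol.

One look remains, at the barriers from the method that gave the geometries. The barrier in electronic energy above the separated molecules at B3LYP-D3(BJ)/def2-SVP in the gas phase on path 2, 7.1 kcal/mol, is lower than that on path 1, 10.4 kcal/mol.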